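`N#Cc1ccc([CH2:1]/[CH:8]=[CH:9]\[CH:6]=[CH:11]/[CH:4]=[CH2:3])cc1`

Which bonds change in this step, and what do I allow for on a next step like it?

Start with what sits at the reacting atoms as drawn: a benzene ring carrying a cyano group stands on C1, and a methylene end closes the chain at C3, in `N#Cc1ccc([CH2:1]/[CH:8]=[CH:9]\[CH:6]=[CH:11]/[CH:4]=[CH2:3])cc1>>N#Cc1ccc(/[CH:1]=[CH:8]/[CH:9]=[CH:6]\[CH:11]=[CH:4]/[CH3:3])cc1`. As drawn, from left to right, this step is a [1,7]-sigmatropic hydrogen shift.

Now take the reactant carbon by carbon. C1 is a saturated carbon that bears two hydrogens, H1 among them, along with the ring and C8. The cyano group stands para to C1 on that ring. From C1 the chain runs through C8, C9, C6, C11 and C4 to C3, seven carbons in all, and it holds three double bonds: C8-C9, C6-C11 and C4-C3. The first two of these are drawn cis. Each of C8, C9, C6, C11 and C4 bears one hydrogen, and C3 bears two, so the chain carries no substituent apart from the ring at C1.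

H1 is the atom that changes its partner: H1-C1 breaks and H1-C3 forms, so a hydrogen passes from one end of the chain to the other. No carbon-carbon bond forms or breaks. C1-C8, C9-C6 and C11-C4 each rise to a double bond, while C8-C9, C6-C11 and C4-C3 each drop to a single bond.

The product has a methyl group at C3, and C1 now bears one hydrogen and the ring. Its new C1-C8 double bond is drawn trans, and its new C9-C6 and C11-C4 double bonds are drawn cis.

Counted from the reactant at its lowest located minimum: electronic energies, gas phase, geometries from B3LYP-D3(BJ)/def2-SVP throughout. 20.5 kcal/mol at B3LYP/def2-SVP, 17.9 kcal/mol at B3LYP-D3(BJ)/def2-SVP: this step's barrier moves by -2.6 kcal/mol between the two. Over 210 steps of the class, computed alike, that change has a median of -2.5 kcal/mol; its middle eight tenths run from -4.8 kcal/mol to -1.0 kcal/mol: this step lies inside that span. For a next step of this class computed alike: add the class's median to the barrier at B3LYP/def2-SVP and allow for 2.3 kcal/mol: in eight of ten or more of these steps the sum lay that near the barrier at B3LYP-D3(BJ)/def2-SVP. On this step itself 20.5 kcal/mol with the median added gives 18.0 kcal/mol, 0.1 kcal/mol from the 17.9 kcal/mol at B3LYP-D3(BJ)/def2-SVP: within that allowance; without the median added the miss is 2.6 kcal/mol; this step is one of the 210 steps counted. With the geometries unchanged, a better level, ωB97M-V/def2-TZVP, gives this step a barrier of 24.9 kcal/mol.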